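Problem. The reaction is `C[C:8](C)(C)[C:1](N)(N)[NH:5][CH3:2]>>N[C-:1](N)[NH+:5]=[CH2:2].C[CH:8](C)C`. How high is the barrier, and what are the three distances C8-H2, C1-C8 and C2-H2 at the transition state? The convention of the answer is this: unless something else is named, an energy here is an electronic energy at B3LYP-D3/TZVP in the gas phase, and a barrier is counted from the reactant as the data set optimised it on its own. The saddle point and the energies, at B3LYP-D3/TZVP, come from the RGD1 data set, which assigned the saddle point to this reaction with a trained classifier and reports no path followed from it at a DFT level; ours, on the data set's geometries, are the bond orders and charges, at B3LYP-D3(BJ)/def2-SVP.

Which bonds change? In the reactant, C1 carries two amino groups, the tert-butyl carbon C8 and the nitrogen N5. N5 in turn carries the methyl carbon C2, and H2 is one of the hydrogens on C2. On the product side C8 has the former H2 and belongs to an alkane of its own, while the other fragment keeps C1, N5 and C2. So C1-C8 breaks, C2-H2 breaks, and C8-H2 forms.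

What shape does the transition state have? The atoms C8, C1, N5, C2 and H2 are the ones involved, and at the saddle point they close a ring of five atoms. The drawn product puts a negative formal charge on C1 and a positive one on N5.

What would one expect for the height? The forecaster reasoned that the two amino groups give the carbanion on C1 poor support, so that the charged fragment should be costly in the gas phase. The forecaster argued that H2 is only weakly acidic and that C8 should gain little as an alkane carbon, so that no strong electronic push was expected for the hydrogen shift. It reasoned that charge separation at the saddle point would remain expensive, and a high barrier was expected.

How high is it? The calculation gives a barrier of 68.4 kcal/mol in electronic energy at B3LYP-D3/TZVP in the gas phase (above the reactant as the data set optimised it on its own). On the barrier: the blind forecast of 62.0 kcal/mol for the barrier in electronic energy at B3LYP-D3/TZVP in the gas phase (above the reactant as the data set optimised it on its own) lies 6.4 kcal/mol under the calculated value.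

What does the product side cost? The calculation gives a reaction energy of 43.6 kcal/mol in electronic energy at B3LYP-D3/TZVP in the gas phase (between the molecules of the two sides, each as the data set optimised it on its own). For the way back it gives a 24.8 kcal/mol reverse barrier in electronic energy at B3LYP-D3/TZVP in the gas phase (above the separate products, each as the data set optimised it on its own).

What would one expect for the geometry? The forecaster pictured a saddle point with the carbon-carbon bond long and largely broken. It thought that the hydrogen should sit roughly between its two carbons, somewhat advanced toward the acceptor.

Where do the atoms stand? The saddle point of the calculation shows 1.55 Å for C8-H2 and 3.00 Å for C1-C8 and 1.30 Å for C2-H2 at the transition state. The hydrogen is still nearer C2 than C8, so the guess that it would be somewhat advanced toward the acceptor did not hold. On the carbon-carbon distance: the forecast of 2.25 Å for C1-C8 is 0.75 Å shorter than the calculated value. On the distance from the methyl carbon to the hydrogen: the forecast of 1.38 Å for C2-H2 is 0.08 Å longer than the calculated value and counts as a hit.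

How far has each bond changed? For the meaning of the terms, bond orders are Wiberg bond orders in the IAO basis and charges are IAO charges, at B3LYP-D3(BJ)/def2-SVP on the data set's geometries. The calculation gives C1-C8 with a bond order of 0.16 at the transition state and C2-H2 with a bond order of 0.58. In shares of the change, C1-C8 has made 82% of its change in bond order, and C2-H2 has made 39% of its change in bond order. For the new bond, C8-H2 has made 38% of its change in bond order. On the two bonds at C8: C1-C8 is further along than C8-H2 at the transition state. The calculation also gives a synchronicity of 0.73 at the transition state.

What of the bond between C1 and N5, drawn single on both sides? The calculation finds C1-N5 with a bond order of 1.32 at the transition state.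

In short: a barrier of 68.4 kcal/mol in electronic energy at B3LYP-D3/TZVP in the gas phase (above the reactant as the data set optimised it on its own); C8-H2 at 1.55 Å and C1-C8 at 3.00 Å and C2-H2 at 1.30 Å at the transition state.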